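`C=[C:2]1C[CH:9]1/[CH:4]=[N:1]/C`

I start with the ring of four atoms in which the bonds change: N1, C4, C9 and C2. The ring runs from N1 to C4 to C9 to C2, and back to N1 through the new bond. Here is the reaction as drawn: `C=[C:2]1C[CH:9]1/[CH:4]=[N:1]/C>>C=[C:2]1C[CH:9]=[CH:4][N:1]1C`. Now I read the left side. It has a three-membered carbon ring. C2 and C9 belong to that ring, and a methylene carbon is its third member. C2 carries an exocyclic methylene group. C9 carries C4. C4 is double-bonded to N1, and N1 bears a methyl group. Now the right side. It has a five-membered ring. I walk round it: N1, C2, the methylene carbon, C9, C4. The exocyclic methylene group on C2 is still there, and so is the methyl group on N1. That gives me my list of changes. C2-N1 forms. C9-C2 breaks. C9-C4 rises to a double bond. C4-N1 drops to a single bond.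

I have my list, and I fix my terms for the walk along the path. What follows is electronic energy at B3LYP-D3(BJ)/def2-SVP in the gas phase wherever nothing else is named, with each barrier counted from the minimum at the reactant end of the path. Also, by bond order is meant the Wiberg bond order in the IAO basis, by charge the IAO charge. I keep my eye on C2, the atom that trades C9 for N1. 2% into the stretch of the path in which the bonds change, the electronic energy at B3LYP-D3(BJ)/def2-SVP in the gas phase stands at 29.0 kcal/mol above the minimum at the reactant end of the path; C2-N1 is 2.43 Å long (bond order 0.05), C9-C2 is 1.71 Å long (0.85).

Where does the transition state lie? The transition state comes at 32% of the stretch of the path in which the bonds change. Judged by how far the bond changes have come, the transition state is early. How high does that saddle point stand? For the climb I get a 52.4 kcal/mol barrier in electronic energy above the minimum at the reactant end of the path at B3LYP-D3(BJ)/def2-SVP in the gas phase. Right beside it stands a 56.6 kcal/mol barrier in electronic energy above the minimum at the reactant end of the path at ωB97M-V/def2-TZVP//B3LYP-D3(BJ)/def2-SVP in the gas phase.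

Now the two bonds at C2. Do they change together, or one after the other? Along the path C9-C2 changes before C2-N1. I pin that down bond by bond. C9-C2 is half changed at 29% of the stretch of the path in which the bonds change. C2-N1 is half changed at 49% of that stretch. Along the path the bonds change in one stage.

I go on along the path and look again at C2, with N1 and C9 on either side of it. 50% into the stretch of the path in which the bonds change, the electronic energy at B3LYP-D3(BJ)/def2-SVP in the gas phase stands at 43.4 kcal/mol above the minimum at the reactant end of the path; C2-N1 is 2.12 Å long (bond order 0.59), C9-C2 is 2.20 Å long (0.14). At 50% of that stretch the path is not yet at its end: the energy there lies 76.8 kcal/mol above the minimum at the product end of the path. For the whole step I take a -33.4 kcal/mol reaction energy in electronic energy between the minima at the two ends of the path at B3LYP-D3(BJ)/def2-SVP in the gas phase.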